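What could the forecaster see, and what not? It had the drawn reaction and the list of changing bonds: `c1(OC)c(cc(c(N)c1)Cl)C(=O)NC[C@@H]1CC[C@@H]2[N:3]1CCCC2.[Br:7][CH2:2]C=C>>C=C[CH2:2][N@@+:3]12CCCC[C@@H]1CC[C@H]2CNC(=O)c1cc(Cl)c(N)cc1OC.[Br-:7]`. It had no calculated number.

As drawn, the step is a substitution of halide by a tertiary amine.

In the substrate N3 is a ring nitrogen with three carbon neighbours and no hydrogen. In the allyl bromide C2 carries the bromine and stands next to the carbon-carbon double bond. In the products N3 bears a positive charge and four carbon neighbours, and Br7 is a bromide ion. N3-C2 forms and C2-Br7 breaks.

What would somebody with only these drawings reason toward? The forecaster reasoned that separating charge would get no outside help, so the step should be strongly disfavoured. It expected a late transition state with ion-pair character. The forecaster judged that the neighbouring vinyl group and a good leaving group should help. A basic trialkyl nitrogen should help as well. The forecaster expected the two substituted ring carbons beside N3 to hinder the approach to C2. It reasoned that the ring fusion should soften this only in part. It reasoned that bringing two molecules together should add an entropy penalty to the electronic barrier. From that lateness it expected the carbon-bromine bond to be stretched well beyond its normal length. It expected the forming bond from N3 to C2 to be fairly short. It guessed one value for the barrier and one for each length.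

What has to be known now? Three numbers, and the conventions behind them.

Both energies and geometries are those of the neural network potential OrbMol v2. Values are gas-phase free energy (low modes after Grimme, 298 K, 1 atm), counted from the separate molecules, save where noted.

How high is the step? The calculation shows a barrier of 31.5 kcal/mol. The blind forecast of 24.0 kcal/mol for the barrier was 7.5 kcal/mol too low. The barrier rests on a single initial conformer.

What bonding stands at the transition state itself? The charges and the Wiberg bond orders are those of GFN2-xTB. The structure there has N3-C2 with a bond order of 0.31 in the transition state and C2-Br7 with a bond order of 0.48.

Those are bond orders, and the distances are a separate question. What separates the two atoms of the new bond? The product has N3-C2 of length 1.51 Å at the path's end, and the saddle point has N3-C2 of length 2.08 Å at the saddle. The guess of 2.05 Å for N3-C2 lay 0.03 Å too short.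

Then the other changing bond. The reactant has C2-Br7 measuring 1.96 Å at the reactant end, and the saddle point has C2-Br7 at 2.52 Å in the transition structure. The forecast of 2.50 Å for C2-Br7 ended up 0.02 Å too short. The potential mimics ωB97M-V with def2-TZVPD.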